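The bonds to be made and broken are read off the drawn step, `n1c2n([c:2]([O-:5])ccc2)c(cc1-c1cc(c(OC)cc1)OC)=O.[CH3:6][Cl:9]>>c1(-c2cc(=O)n3c(n2)ccc[c:2]3[O:5][CH3:6])cc(OC)c(cc1)OC.[Cl-:9]`: O5-C6 forms and C6-Cl9 breaks. In the reactants O5 bears the negative formal charge and is bonded to C2 alone, while C6 is the carbon of the chloromethane, bonded to Cl9. In the products O5 is bonded to C2 and to C6, and Cl9 is a chloride ion. What happens here is an SN2 attack on an alkyl halide by an aryloxide.

How high is the barrier of this step? Before that question can have an answer, two others need one: which kind of energy is meant, and from where is the count made? For a first figure, take the setting: gas-phase electronic energy, with barriers counted from the separated molecules, where nothing else is named. The neural network potential OrbMol v2 provided both geometries and energies. The step then has a 13.8 kcal/mol barrier above the isolated molecules, in electronic energy. The path started from one starting conformer.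

What becomes of this figure when the vibrations enter? The soft ones need a definition. The treatment of low modes after Grimme gives each vibration an entropy between that of a harmonic oscillator and that of a free rotor, closer to the rotor the softer the vibration, while zero-point energy and enthalpy stay harmonic. With that treatment, on the scale of free energy (low modes after Grimme, at 298 K and 1 atm), the barrier from the separate molecules lies 12.2 kcal/mol higher than in electronic energy. The step then has a 26.0 kcal/mol barrier above the separated molecules, in free energy.

That leaves the zero. Separated molecules are one choice; the two partners held together in one minimum are another. How far apart do these two zeros lie? From the two partners' complex the electronic barrier is 9.8 kcal/mol higher than from the isolated molecules. The same saddle point has a 23.6 kcal/mol barrier above the complex of both partners, in electronic energy. In free energy it has a 25.4 kcal/mol barrier above the two partners' complex, in free energy. The potential was trained to match ωB97M-V with def2-TZVPD.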